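`COc1ccc([C:7]2=[CH:2][CH2:3][CH2:4]2)cc1`

The bonds to look at are C3-C4, C3-C2, C7-C4 and C2-C7, in the step `COc1ccc([C:7]2=[CH:2][CH2:3][CH2:4]2)cc1>>COc1ccc([C:7]([CH:2]=[CH2:3])=[CH2:4])cc1`. As drawn, from left to right, this step is an electrocyclic ring opening of a cyclobutene.

What is the starting molecule? It is a cyclobutene with a benzene ring on one of its alkene carbons. The four-membered ring runs from C7 through C2, C3 and C4 and back to C7. Its double bond joins C7 and C2, and C3 and C4 are its two saturated carbons, each a methylene group.

What sits at each of these atoms? C7 carries the aryl substituent, a benzene ring with a methoxy group para to the carbon bonded to C7. C2 carries one hydrogen. C3 and C4 carry two hydrogens each. The four-membered ring has no other substituent.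

Which bond is broken? C3-C4, the single bond between the two methylene carbons, breaks. The ring opens there. One bond breaks in this step, and no bond forms between atoms that stand apart in the reactant. Every hydrogen stays on its carbon, and the aryl substituent and its methoxy group are drawn alike on both sides.

What takes the place of the ring? C2-C7 drops to a single bond. C3-C2 rises to a double bond, and C7-C4 rises to a double bond. The product is an open-chain diene, with C3 and C4 as its two terminal methylene carbons and the aryl substituent on C7.

Barriers from the reactant at its lowest located minimum, in electronic energy, in the gas phase, on geometries optimised at B3LYP-D3(BJ)/def2-SVP.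

This step's barrier is 37.1 kcal/mol at M06-2X/def2-TZVP and 37.1 kcal/mol at ωB97M-V/def2-TZVP: it moves by 0.0 kcal/mol. Of its class 208 steps are computed alike: for them that move has a median of +0.3 kcal/mol, and eight of ten lie between 0.0 kcal/mol and +0.9 kcal/mol: this step lies at the lower edge of that span. The class's median move, +0.3 kcal/mol, is small: what counts on a next step of this class computed alike is the allowance: the barrier at M06-2X/def2-TZVP with the median added came within 0.6 kcal/mol of the barrier at ωB97M-V/def2-TZVP in eight of ten or more of these steps. Tried on this step: 37.4 kcal/mol expected, 37.1 kcal/mol found at ωB97M-V/def2-TZVP: off by 0.3 kcal/mol, inside the allowance.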